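Look at the reacting atoms in `COc1cccc(-[n:9]2[n:3][n:6][c:4](C)[n:5]2)c1>>COc1cccc([N-:9][N+:5]#[C:4]C)c1.[N:3]#[N:6]` and ask what sits on them. N9 carries the aryl group, a benzene ring with a methoxy group meta to the carbon bonded to N9. C4 carries a methyl group. N3, N6 and N5 carry no substituent at all; each is a bare ring nitrogen. What kind of ring is this? Count round it and you pass N9, N3, N6, C4 and N5, then come back to N9: five atoms, four of them nitrogen, a tetrazole. Now the neighbours. N9 is bonded to N3 and N5, and C4 is bonded to N6 and N5. N5 therefore stands between the two substituted ring atoms, while N3 and N6 are an adjacent pair with no substituent.

What do the products tell you? Two species stand on the right. One is dinitrogen, `[N:3]#[N:6]`, made of N3 and N6. The other is `C[C:4]#[N+:5][N-:9]c1cccc(OC)c1`, where a chain runs from the aryl group through N9 and N5 to C4 and on to the methyl group. Which bonds must go? C4-N6 and N9-N3 break, both in the same step. Each has one end in the pair: N3 in N9-N3 and N6 in C4-N6. Does any new bond form? No: every pair of atoms bonded in the products is already bonded in the ring. The aryl group stays on N9, the methyl group stays on C4, and N9 stays bonded to N5. As drawn, N3 and N6 end up joined by a triple bond, and so do N5 and C4. In `C[C:4]#[N+:5][N-:9]c1cccc(OC)c1`, N9 bears a formal negative charge and N5 a formal positive one. How high is the saddle point between the ring and these two products?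

Each number in a solvent rests on single points at the gas-phase geometries, in electronic energy at B3LYP-D3(BJ)/def2-SVP, and is set against the gas phase; the barrier is counted from the minimum at the reactant end of the path; up to 0.5 kcal/mol counts as about the same. The calculation gives a barrier of 39.3 kcal/mol in the gas phase for this loss of dinitrogen. In acetonitrile the conductor-like model raises the barrier by 0.9 kcal/mol and SMD raises it by 1.6 kcal/mol. In toluene the conductor-like model raises the barrier by 0.6 kcal/mol and SMD raises it by 1.3 kcal/mol. Acetonitrile and toluene leave the barrier about where the other does, 0.3 kcal/mol apart, both in the conductor-like model. By charge is meant the IAO charge. The labelled atoms are the ring atoms N9, N3, N6, C4 and N5 as drawn; C4-N6 and N9-N3 break, and C4-N5 and N3-N6 are triple bonds in the products as drawn. The labelled atoms bear 0.49 e less charge, whatever its sign, at the transition state than at the reactant end of the path. Of every 100 steps computed alike whose labelled atoms bear over 0.10 e less charge, signs aside, at the transition state, acetonitrile in the conductor-like model lowers the barrier in 31, leaves it about the same in 36 and raises it in 33: this step is one of the 33 with the higher barrier; in SMD acetonitrile raises this step's barrier.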